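At the reactant end of the path two separate molecules lie side by side: the ylide `C/[N+:4]([CH2-:6])=[CH:2]/[C:5](C)=[O:8]` and propyne, `C[C:7]#[CH:3]`. In the ylide the positively charged nitrogen N4 bears a methyl group and sits between two carbon atoms, the methylene carbon C6, drawn with the negative charge, and the carbon C2, drawn with a double bond to N4. C2 also carries the acetyl group, whose carbonyl carbon is C5 and whose oxygen is O8. In propyne the triple bond joins C7, which bears the methyl group, to the terminal carbon C3, which bears a hydrogen atom.

The product `C[N:4]1[CH2:6][CH:3]=[C:7](C)[C@H:2]1[C:5](C)=[O:8]` is a five-membered ring made of one nitrogen and four carbon atoms. Comparison of the drawn structures gives the bonds that must change. C2-C7 forms, which joins the acetyl-bearing carbon to the methyl-bearing carbon of the alkyne. C6-C3 forms, which joins the methylene end to the terminal carbon. C7-C3, a triple bond in propyne, remains in the ring as a double bond. The formal charges on N4 and C6 are gone in the product, and N4 is there an amine nitrogen with three single bonds. In the transition state the acetyl carbonyl group is s-cis to the reacting C2-N4 double bond.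

Three questions are open. How high is the barrier? Where on the path does the transition state lie? How do the lengths and bond orders of the two new bonds stand at given points of the path?

Two conventions are needed to follow the path. In what comes next, energies are given in electronic energy at B3LYP-D3(BJ)/def2-SVP in the gas phase, unless something else is named, and a barrier is counted from the complex of the two partners. In addition, bond orders are Wiberg bond orders in the IAO basis.

The two carbon-carbon contacts that close the ring are the thing to look at on the ascent. In the calculation, at 25% of the stretch of the path in which the bonds change the electronic energy at B3LYP-D3(BJ)/def2-SVP in the gas phase is 11.6 kcal/mol above the complex of the two partners, with C2-C7 at 2.65 Å (bond order 0.14), C6-C3 at 2.30 Å (0.25).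

The top of the profile is the next matter. As to its place, the transition state lies at 30% of the stretch of the path in which the bonds change, and judged by how far the bond changes have come, the transition state is early. The computed path has a barrier of 11.9 kcal/mol in electronic energy above the complex of the two partners at B3LYP-D3(BJ)/def2-SVP in the gas phase. A single-point energy on the same geometries yields a barrier of 14.0 kcal/mol in electronic energy above the complex of the two partners at ωB97M-V/def2-TZVP//B3LYP-D3(BJ)/def2-SVP in the gas phase.

How are the bond changes spread over the path? According to the computed bond orders, along the path the bonds change in one stage. For the bond at the acetyl-bearing carbon, C2-C7 is half changed at 59% of the stretch of the path in which the bonds change. For the bond at the methylene end, C6-C3 is half changed at 41% of that stretch.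

Beyond the transition state the same two distances are to be read once again, now on the product side, where the ring is closing. There, at 73% of the stretch of the path in which the bonds change the electronic energy at B3LYP-D3(BJ)/def2-SVP in the gas phase is 20.3 kcal/mol below the complex of the two partners, with C2-C7 at 2.09 Å (bond order 0.64), C6-C3 at 1.61 Å (0.93).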